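Two bonds have to be made and two broken in `FC(F)(F)c1cccc([CH2:7][OH:9])c1.C1CC1[CH:1]=[O:8]>>FC(F)(F)c1cccc([CH:7]=[O:9])c1.C1CC1[CH2:1][OH:8]`: H7-C1 and H9-O8 form, H7-C7 and O9-H9 break. The step drawn here, read from left to right, is an uncatalysed transfer of two hydrogens from an alcohol to a carbonyl group.

The alcohol `[OH:9][CH2:7]c1cccc(C(F)(F)F)c1` carries a trifluoromethyl group on its benzene ring, and meta to that group stands C7, which is bonded to O9 and to two hydrogens, one of them H7. H9 is bonded to O9. The aldehyde `[O:8]=[CH:1]C1CC1` carries a three-membered carbon ring. Its carbonyl carbon C1 is double-bonded to O8 and bears a hydrogen of its own. As drawn, H7 passes from carbon to carbon, from C7 to C1, and H9 passes from oxygen to oxygen, from O9 to O8. C7-O9 rises to a double bond, and C1-O8 drops to a single bond. The products are the aldehyde `O=Cc1cccc(C(F)(F)F)c1` and the alcohol `OCC1CC1`: each partner turns into the kind of compound that the other one was. The drawing leaves open where the transition state lies, how high it stands and how the bond changes are timed.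

For the numbers that now come in, unless something else is named, an energy here is an electronic energy at B3LYP-D3(BJ)/def2-SVP in the gas phase and a barrier is counted from the complex of the two partners. In the same way, by bond order is meant the Wiberg bond order in the IAO basis, by charge the IAO charge.

The atoms to watch along the climb are H7 and H9: once 1% of the stretch of the path in which the bonds change lies behind, the electronic energy at B3LYP-D3(BJ)/def2-SVP in the gas phase has come to 11.3 kcal/mol above the complex of the two partners; H7-C1 measures 1.96 Å (bond order 0.04), H9-O8 measures 1.60 Å (0.12), H7-C7 measures 1.11 Å (0.89), O9-H9 measures 0.98 Å (0.75).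

Where does the transition state lie? The transition state comes at 44% of the stretch of the path in which the bonds change. The climb to it amounts to a barrier of 32.9 kcal/mol at B3LYP-D3(BJ)/def2-SVP in the gas phase, in electronic energy, above the complex of the two partners. On the same geometry, a second evaluation gives a barrier of 38.3 kcal/mol at ωB97M-V/def2-TZVP//B3LYP-D3(BJ)/def2-SVP in the gas phase, in electronic energy, above the complex of the two partners.

How far have H7-C1, H9-O8, H7-C7 and O9-H9 come at this saddle point, taken as a set? The four forming and breaking bonds have made 50% of their change in bond order at the transition state, on average: by that measure (under 40% early, over 60% late) it is central; where it lies on the way, in per cent of the stretch, is another measure. And how do the single bonds compare there? H7-C1, H9-O8, H7-C7 and O9-H9 are about equally far along at the transition state. Do H7-C7 and O9-H9, the two bonds that break, change together or one after the other? Along the path H7-C7 and O9-H9 change together. Along the path the bonds change in one stage.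

Then H7 and H9 come into view once more: once 97% of the stretch of the path in which the bonds change lies behind, the electronic energy at B3LYP-D3(BJ)/def2-SVP in the gas phase has come to 13.1 kcal/mol above the complex of the two partners; H7-C1 measures 1.11 Å (bond order 0.90), H9-O8 measures 0.97 Å (0.78), H7-C7 measures 1.99 Å (0.04), O9-H9 measures 1.71 Å (0.09).

The path goes on beyond the point at 97% of that stretch: the energy there is still 6.9 kcal/mol above the minimum at the product end of the path. The step has a 6.2 kcal/mol reaction energy at B3LYP-D3(BJ)/def2-SVP in the gas phase, in electronic energy, between the minima at the two ends of the path.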